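Note to self: read the ends first. In `N#CC[C:9]#[CH:1]` the alkyne carbon C9 carries the methylene that leads to the cyano group, and C1 carries a hydrogen. In `[CH2:3]=[N+:7]=[N-:5]` C3 is a bare methylene end, joined to N7, with N5 at the other end of the chain. The whole step as drawn: `[CH2:3]=[N+:7]=[N-:5].N#CC[C:9]#[CH:1]>>N#CC[C:9]1=[CH:1][CH2:3][N:7]=[N:5]1`. Two bonds form: C3-C1 and N5-C9. They close a ring of five atoms: C3, C1, C9, N5 and N7. C3-N7 drops to a single bond, and C1-C9 drops to a double bond. The cyano group stays outside the ring, on the methylene attached to C9.

As drawn, from left to right, this step is a 1,3-dipolar cycloaddition of a diazo compound to an alkyne.

What height of barrier should one look for from the structures alone? The cyano group stands one carbon removed from the triple bond. The forecaster reasoned that its conjugative influence would be small. The forecaster thought its inductive pull would lower the alkyne pi orbitals somewhat. That pull should help a dipole reacting mainly through its filled orbital on carbon. The barrier should then sit in the range for an unactivated parent dipole adding to alkynes, somewhat under that of a plain alkyl alkyne. The forecaster argued that swapping the triple bond and the cumulated dipole for two new sigma bonds should be strongly exothermic. It expected the new ring to hold the gain back a little.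

Now the climb. For everything below, energies are given in electronic energy at ωB97M-V/def2-TZVP//B3LYP-D3(BJ)/def2-SVP in the gas phase and a barrier is counted from the separated molecules, unless something else is named. The calculation arrives at a 14.4 kcal/mol barrier in electronic energy above the separated molecules at ωB97M-V/def2-TZVP//B3LYP-D3(BJ)/def2-SVP in the gas phase. On the barrier, the blind forecast of 13.0 kcal/mol for the barrier in electronic energy above the separated molecules at ωB97M-V/def2-TZVP//B3LYP-D3(BJ)/def2-SVP in the gas phase was 1.4 kcal/mol too low, which counts as a hit.

The partners can also start from their complex, which gives one saddle point a second zero. From that minimum the climb comes out as a 17.3 kcal/mol barrier in electronic energy above the complex of the two partners at ωB97M-V/def2-TZVP//B3LYP-D3(BJ)/def2-SVP in the gas phase. Counted from the complex of the two partners the barrier in electronic energy at B3LYP-D3(BJ)/def2-SVP in the gas phase is 4.0 kcal/mol higher than counted from the separated molecules. One caution: in a basis of this size each partner borrows the other's basis functions once the two are close, which lowers the complex and the transition state by a few kcal/mol against the separated molecules (basis-set superposition).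

Next, keep the geometries and swap the method. Side by side, the barrier in electronic energy above the separated molecules in the gas phase, always with the saddle point and the minima on both sides as optimised at B3LYP-D3(BJ)/def2-SVP, comes to 11.0 kcal/mol at B3LYP-D3(BJ)/def2-SVP, 13.9 kcal/mol at M06-2X/6-311+G(d,p), 15.5 kcal/mol at M06-2X/def2-TZVP, 10.1 kcal/mol at PBE0-D3(BJ)/def2-SVP and 14.4 kcal/mol at ωB97M-V/def2-TZVP. Measured against the geometry's own level, in electronic energy in the gas phase, the change from B3LYP-D3(BJ)/def2-SVP to M06-2X/6-311+G(d,p)//B3LYP-D3(BJ)/def2-SVP raises the barrier, counted from the separated molecules, by 2.9 kcal/mol. Likewise, in electronic energy in the gas phase, the change from B3LYP-D3(BJ)/def2-SVP to M06-2X/def2-TZVP//B3LYP-D3(BJ)/def2-SVP raises the barrier, counted from the separated molecules, by 4.5 kcal/mol. For the remaining hybrid, in electronic energy in the gas phase, the change from B3LYP-D3(BJ)/def2-SVP to PBE0-D3(BJ)/def2-SVP//B3LYP-D3(BJ)/def2-SVP moves the barrier, counted from the separated molecules, by 0.9 kcal/mol: the two values count as about the same.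

Continuum solvent comes last. Going from the gas phase to a conductor-like polarizable continuum model of acetonitrile at B3LYP-D3(BJ)/def2-SVP, in electronic energy, raises the barrier, counted from the separated molecules, by 1.3 kcal/mol. Staying with that solvent, going from the gas phase to the SMD (solvation model based on density) continuum model of acetonitrile at B3LYP-D3(BJ)/def2-SVP, in electronic energy, moves the barrier, counted from the separated molecules, by 0.3 kcal/mol: the two values count as about the same. Then the other solvent: going from the gas phase to a conductor-like polarizable continuum model of toluene at B3LYP-D3(BJ)/def2-SVP, in electronic energy, moves the barrier, counted from the separated molecules, by 0.7 kcal/mol: the two values count as about the same. Switching the model once more, going from the gas phase to the SMD (solvation model based on density) continuum model of toluene at B3LYP-D3(BJ)/def2-SVP, in electronic energy, moves the barrier, counted from the separated molecules, by 0.3 kcal/mol: the two values count as about the same.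

Last question: where does the step lead? The step ends with a reaction energy of -57.9 kcal/mol in electronic energy between the minima at the two ends of the path at ωB97M-V/def2-TZVP//B3LYP-D3(BJ)/def2-SVP in the gas phase. The path shows a reaction energy of -54.7 kcal/mol in electronic energy between the minima at the two ends of the path at B3LYP-D3(BJ)/def2-SVP in the gas phase. The step also carries a reaction energy of -60.9 kcal/mol in electronic energy between the separate, relaxed molecules of the two sides at ωB97M-V/def2-TZVP//B3LYP-D3(BJ)/def2-SVP in the gas phase. The blind forecast of -45.0 kcal/mol for the reaction energy in electronic energy between the separate, relaxed molecules of the two sides at ωB97M-V/def2-TZVP//B3LYP-D3(BJ)/def2-SVP in the gas phase was 15.9 kcal/mol too high.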